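Notes to self: one saddle point, several numbers that all get called the barrier. The reaction as drawn: `[CH2:3]=[N+:9]=[N-:7].C[C:6](C)=[N:8]C(F)(F)F>>C[C:6]1(C)[CH2:3][N:9]=[N:7][N:8]1C(F)(F)F`.

Start with who sits where. On the left partner, C3 is a bare methylene end, with two hydrogens and N9 as its only other neighbour. N9 carries the formal plus charge, and N7, at the end of the chain, carries the formal minus. On the other partner, C6 holds two methyl groups, and N8, across the double bond from it, holds the trifluoromethyl group. C3-C6 forms and N7-N8 forms. C3-N9 drops to a single bond, and so does C6-N8. The drawn product is a ring of five atoms, with both methyl groups on one ring carbon and the trifluoromethyl group on a ring nitrogen.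

As drawn, from left to right, this step is a 1,3-dipolar cycloaddition of a diazo compound to an imine.

Open questions for later me. How high is the barrier? Does that figure stay put when only the energy method is swapped on fixed structures? Where does the step end up in energy?

Convention first: the level is ωB97M-V/def2-TZVP//B3LYP-D3(BJ)/def2-SVP in the gas phase and the energies are given in electronic energy, unless something else is named; a barrier is counted from the separated molecules. This saddle point carries a barrier in electronic energy above the separated molecules at ωB97M-V/def2-TZVP//B3LYP-D3(BJ)/def2-SVP in the gas phase that comes to 14.2 kcal/mol.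

Now the second question, with the geometries frozen. Keeping the structures of the saddle point and of the minima on both sides as B3LYP-D3(BJ)/def2-SVP gave them, the barrier in electronic energy above the separated molecules in the gas phase is 12.3 kcal/mol at B3LYP-D3(BJ)/def2-SVP, 13.3 kcal/mol at PBE0-D3(BJ)/def2-TZVP, 13.9 kcal/mol at ωB97X-D/def2-SVP, 16.9 kcal/mol at ωB97X-D/def2-TZVP and 14.2 kcal/mol at ωB97M-V/def2-TZVP.

Two of these levels get a note of their own, as shifts against the level that supplied the geometries. In electronic energy in the gas phase, the change from B3LYP-D3(BJ)/def2-SVP to ωB97X-D/def2-SVP//B3LYP-D3(BJ)/def2-SVP raises the barrier, counted from the separated molecules, by 1.6 kcal/mol. The second note is for the same functional with the other basis set: in electronic energy in the gas phase, the change from B3LYP-D3(BJ)/def2-SVP to ωB97X-D/def2-TZVP//B3LYP-D3(BJ)/def2-SVP raises the barrier, counted from the separated molecules, by 4.6 kcal/mol.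

Last question: where does the step lead once the ring is closed? The calculation returns a -16.0 kcal/mol reaction energy in electronic energy between the minima at the two ends of the path at B3LYP-D3(BJ)/def2-SVP in the gas phase. The step shows a -19.4 kcal/mol reaction energy in electronic energy between the minima at the two ends of the path at ωB97M-V/def2-TZVP//B3LYP-D3(BJ)/def2-SVP in the gas phase.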